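`C[N:4]=[N+:2]=[N-:1].C[C:8](C)=[CH:7]C1OCCO1`

When the group on C7 in `C[N:4]=[N+:2]=[N-:1].C[C:8](C)=[CH:7]C1OCCO1>>C[N:4]1[N:2]=[N:1][C:8](C)(C)[C@@H:7]1C1OCCO1` is exchanged for another, how far does the barrier move, and which other quantity changes with it?

All five members start from the same reactant, `C[N:4]=[N+:2]=[N-:1]`. In it N4 carries the methyl group, N2 carries the formal positive charge and N1 the formal negative charge. The second reactant always has a double bond between C7 and C8. C8 carries two methyl groups, and C7 carries one hydrogen and the group that varies. Two bonds form, N4-C7 and N1-C8, and the reacting atoms N4, N2, N1, C8 and C7 form a ring of five atoms at the transition state. In the drawn product N4-N2 has dropped to a single bond, and C7-C8 has dropped to a single bond as well. The varied group therefore stands directly on one of the two carbons that take up a new bond, the carbon that meets the methyl-bearing N4.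

The five partners are `C[C:8](C)=[CH:7]C1OCCO1` with the 1,3-dioxolan-2-yl group, `C[C:8](C)=[CH:7]C1CCC1` with the cyclobutyl group, `C[C:8](C)=[CH:7]Oc1ccccc1` with the phenoxy group, `CCOC(=O)[CH:7]=[C:8](C)C` with the ethoxycarbonyl group and `C[C:8](C)=[CH:7]OC(C)C` with the isopropoxy group. As drawn, they fall into two sets by the atom bonded to C7. In the phenoxy and isopropoxy members that atom is an oxygen, and in the 1,3-dioxolan-2-yl, cyclobutyl and ethoxycarbonyl members it is a carbon. The oxygen of the phenoxy group carries a benzene ring, and the oxygen of the isopropoxy group carries a saturated carbon with two methyl groups and one hydrogen. Among the carbon-bound groups, the attached carbon of the 1,3-dioxolan-2-yl group stands between two oxygens in a five-membered ring. The attached carbon of the cyclobutyl group lies in a four-membered ring of carbons alone. The attached carbon of the ethoxycarbonyl group is double-bonded to one oxygen and single-bonded to another.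

How high is the barrier for these groups, and does the atom on C7 separate the two sets? For the energies, energies are given in electronic energy at ωB97M-V/def2-TZVP//B3LYP-D3(BJ)/def2-SVP in the gas phase and a barrier is counted from the separated molecules, unless something else is named. For the two groups with a saturated ring on C7, the barrier in electronic energy above the separated molecules at ωB97M-V/def2-TZVP//B3LYP-D3(BJ)/def2-SVP in the gas phase for the 1,3-dioxolan-2-yl member, 19.7 kcal/mol, and that for the cyclobutyl member, 20.7 kcal/mol, are about the same. Turning to one group from each set, the barrier in electronic energy above the separated molecules at ωB97M-V/def2-TZVP//B3LYP-D3(BJ)/def2-SVP in the gas phase for the phenoxy member, 20.9 kcal/mol, and that for the ethoxycarbonyl member, 20.0 kcal/mol, are about the same. The calculation finds a 19.7 kcal/mol barrier in electronic energy above the separated molecules at ωB97M-V/def2-TZVP//B3LYP-D3(BJ)/def2-SVP in the gas phase for the isopropoxy member. Those five values span a range of 1.2 kcal/mol between the lowest and the highest value of the barrier in electronic energy above the separated molecules at ωB97M-V/def2-TZVP//B3LYP-D3(BJ)/def2-SVP in the gas phase in the series. Beside it stands a range of 2.0 kcal/mol between the lowest and the highest value of the barrier in electronic energy above the separated molecules at B3LYP-D3(BJ)/def2-SVP in the gas phase in the series.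

Does the reaction energy change from member to member along with the barrier? Each drawn product carries the varied group on C7 of a ring made of N4, N2, N1, C8 and C7. The ring with the two oxygens on its side chain comes with a reaction energy of -36.3 kcal/mol in electronic energy between the separate, relaxed molecules of the two sides at ωB97M-V/def2-TZVP//B3LYP-D3(BJ)/def2-SVP in the gas phase for the 1,3-dioxolan-2-yl member. The all-carbon ring on C7 comes with a reaction energy of -34.7 kcal/mol in electronic energy between the separate, relaxed molecules of the two sides at ωB97M-V/def2-TZVP//B3LYP-D3(BJ)/def2-SVP in the gas phase for the cyclobutyl member. With the benzene ring attached through oxygen, the computed value is a reaction energy of -35.5 kcal/mol in electronic energy between the separate, relaxed molecules of the two sides at ωB97M-V/def2-TZVP//B3LYP-D3(BJ)/def2-SVP in the gas phase for the phenoxy member. The carbonyl carbon on C7 gives a reaction energy of -30.7 kcal/mol in electronic energy between the separate, relaxed molecules of the two sides at ωB97M-V/def2-TZVP//B3LYP-D3(BJ)/def2-SVP in the gas phase for the ethoxycarbonyl member. The remaining oxygen-bound group gives a reaction energy of -35.0 kcal/mol in electronic energy between the separate, relaxed molecules of the two sides at ωB97M-V/def2-TZVP//B3LYP-D3(BJ)/def2-SVP in the gas phase for the isopropoxy member.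

The next place to look is the transition state itself. Here bond orders are Wiberg bond orders in the IAO basis and charges are IAO charges, at B3LYP-D3(BJ)/def2-SVP. On its place along the path, the transition state is early in all five members. Which of the two new bonds has come further, and does the picture change with the group on C7? The two forming distances are the quantity to compare. The optimised structures begin with N4-C7 at 2.17 Å and N1-C8 at 2.14 Å at the transition state of the 1,3-dioxolan-2-yl member. Among the carbon-bound groups, N1-C8 at the transition state of the cyclobutyl member, 2.12 Å, is shorter than N4-C7, 2.21 Å. With oxygen on C7, N4-C7 at the transition state of the phenoxy member, 2.24 Å, is longer than N1-C8, 2.04 Å. Back with a carbon on C7, N1-C8 at the transition state of the ethoxycarbonyl member, 2.05 Å, is shorter than N4-C7, 2.16 Å. With oxygen on C7 once again, N1-C8 at the transition state of the isopropoxy member, 2.01 Å, is shorter than N4-C7, 2.29 Å. For this group the calculation also ranks the two bonds: at the transition state of the isopropoxy member, N1-C8 is further along than N4-C7.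

The charge on C7 is the next quantity, taken on the atom that carries the varied group. What does each set of groups leave on this carbon at the saddle point? The calculation places C7 with a charge of -0.12 e at the transition state of the 1,3-dioxolan-2-yl member and C7 with a charge of -0.10 e at the transition state of the cyclobutyl member. The three remaining structures have C7 with a charge of 0.08 e at the transition state of the phenoxy member, C7 with a charge of -0.18 e at the transition state of the ethoxycarbonyl member and C7 with a charge of 0.11 e at the transition state of the isopropoxy member.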